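`CC[C:6]#[N+:8][CH-:7][C:10](C)=[C:5](C)[CH3:4]>>CC/[CH:6]=[N:8]/[CH:7]=[C:10](/C)[C:5](C)=[CH2:4]`

`C[C:5]([CH3:4])=[C:10](C)[CH-:7][N+:8]#[C:6]C#N>>C[C:5](=[CH2:4])/[C:10](C)=[CH:7]\[N:8]=[CH:6]\C#N`

The two reactions shown share their class: either one, taken from left to right as drawn, is a [1,6] shift of hydrogen from a methyl group, cis to the dipole on the far carbon of the vinyl group, to the nitrile carbon of a C-vinyl nitrile ylide, giving a 2-azatriene.

One group separates the two reactions: the ethyl member carries an ethyl group on C6, the cyano member a cyano group on C6. The left-hand side of each reaction is a neutral molecule with separated formal charges: a positive charge on N8, which a triple bond joins to C6, and a negative charge on C7, which bears one hydrogen and is bonded to C10. A double bond joins C10 to C5, and C5 carries the methyl carbon C4 with the hydrogen H4. The right-hand side of each reaction is an open chain with no formal charges, running from the methylene end C4 through C5, C10, C7 and N8 to C6. Its H4-C6 bond is new, and the H4-C4 bond is gone. C4-C5 rises to a double bond, C10-C7 rises to a double bond, and C5-C10 drops to a single bond. The triple bond to nitrogen on the left-hand side stands as a double bond on the right-hand side. The changed group sits on C6 on both sides: directly on an atom whose bonds change, the atom that bears H4 on the right-hand side.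

Only the level changes; the reaction energies stay electronic and in the gas phase; two reaction energies within 1.0 kcal/mol of each other are too close to call; otherwise the more negative one is named as the lower; the same structures, those optimised at B3LYP-D3(BJ)/def2-SVP, are used at both levels; right-hand side less left-hand side, taken between the reactant and the product, each at its lowest located minimum: that is either member's reaction energy. The ethyl member has a reaction energy of -24.1 kcal/mol at B3LYP-D3(BJ)/def2-SVP, the cyano member one of -20.3 kcal/mol; the two differ by 3.8 kcal/mol, with the ethyl member the lower. The reaction energies at ωB97M-V/def2-TZVP are -28.1 kcal/mol (the ethyl member) and -24.3 kcal/mol (the cyano member); the two differ by 3.8 kcal/mol, with the ethyl member the lower. The difference, the cyano member's reaction energy less the ethyl member's, is itself a reaction energy: that of a formal exchange, the cyano member's reaction run forwards and the ethyl member's run backwards. The step from B3LYP-D3(BJ)/def2-SVP to ωB97M-V/def2-TZVP changes the reaction energy of the ethyl member by -4.0 kcal/mol and that of the cyano member by -4.0 kcal/mol: the difference stays at +3.8 kcal/mol, the same to the tenth. The count for this class covers 123 pairs built from 113 reactions: a reaction energy shifts by 3.7 kcal/mol in the median, a difference by 0.7 kcal/mol (sizes only); eight in ten differences change by 1.2 kcal/mol at most; a lower member is named at B3LYP-D3(BJ)/def2-SVP in 88 pairs; at ωB97M-V/def2-TZVP that member stays lower in 69, gives way in none, and the call is too close in 19; the pairs counted for the class include this pair. Looking ahead to the next pair of this class, carry the difference at B3LYP-D3(BJ)/def2-SVP over unchanged; eight times out of ten the difference at ωB97M-V/def2-TZVP lies within 1.2 kcal/mol of that; the lower member stays the lower in 69 of 88 pairs that can be ranked; one reaction energy alone shifts by 3.7 kcal/mol in the median, at least double the 0.7 kcal/mol of a difference; the 1.2 kcal/mol reflects how the differences scatter, not how accurate either level is. The rule holds exactly here: the difference is the same to the tenth at both settings; the ethyl member stays the lower member, at B3LYP-D3(BJ)/def2-SVP and at ωB97M-V/def2-TZVP.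

How often such an estimate holds was counted on some computed cases of the class; for further cases it may hold less often.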